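Which nitrogen of this chain bonds to which alkyne carbon, and how high is the barrier each way?

Let us start with what the drawings show. One partner is `C/[N:8]=[N+:2](\C)[N-:4]C(=O)C(F)(F)F`, a chain of three nitrogens. N8 at one end carries a methyl group and is doubly bonded to N2. The central N2 carries the second methyl group and the formal positive charge. N4 at the other end carries the formal negative charge and a trifluoroacetyl group, whose carbonyl carbon is attached directly to it. The other partner is `FC[C:9]#[CH:1]`. C1 is the terminal alkyne carbon and holds its hydrogen, while C9 carries the fluoromethyl group.

So the chain has two unlike ends and the alkyne has two unlike carbons, and you can pair them in two ways. Path 1 is `C/[N:8]=[N+:2](\C)[N-:4]C(=O)C(F)(F)F.FC[C:9]#[CH:1]>>C[N:8]1[N:2](C)[N:4](C(=O)C(F)(F)F)[C:9](CF)=[CH:1]1`: here N8-C1 and N4-C9 form. Path 2 is `C/[N:8]=[N+:2](\C)[N-:4]C(=O)C(F)(F)F.FC[C:9]#[CH:1]>>C[N:8]1[N:2](C)[N:4](C(=O)C(F)(F)F)[CH:1]=[C:9]1CF`: here N8-C9 and N4-C1 form. Each product is a ring of five atoms, made of the three nitrogens and the two alkyne carbons, and N8-N2 drops to a single bond and C1-C9 to a double bond on either path.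

What would one guess from these structures alone? The forecaster judged that the trifluoroacetyl group was much larger than the methyl group on N8. The forecaster expected that path 1 would bring this group next to the fluoromethyl group on C9. It reasoned that C1 should be the more electrophilic alkyne carbon. It reasoned that N4 should be the more nucleophilic end of the chain. The best orbital match would then join N4 to C1, which again would mean path 2. The forecaster expected that path 2 would have the lower barrier.

Barriers are counted from the separated molecules; unless something else is named they are given in electronic energy, in the gas phase, at ωB97M-V/def2-TZVP//B3LYP-D3(BJ)/def2-SVP. The blind forecast that path 2 would have the lower barrier does not hold: the barrier in electronic energy above the separated molecules at ωB97M-V/def2-TZVP//B3LYP-D3(BJ)/def2-SVP in the gas phase on path 2, 10.6 kcal/mol, and that on path 1, 10.7 kcal/mol, are about the same.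

Now look inside each transition state. At each one the reacting atoms form a ring of five atoms. For the bonds and atoms from here on, charges are IAO charges and bond orders are Wiberg bond orders in the IAO basis, at B3LYP-D3(BJ)/def2-SVP. Take path 1, where the new bonds join N8 to C1 and N4 to C9. There, N8-C1 has covered 34% of the way to its product bond order at the transition state of path 1, and N4-C9 has covered 27% of the way to its product bond order. Turn to path 2, with its new bonds from N8 to C9 and from N4 to C1. Here N8-C9 has covered 30% of the way to its product bond order at the transition state of path 2, and N4-C1 has covered 32% of the way to its product bond order. At the transition state of path 2, N4-C1 and N8-C9 are about equally far along. The transition state is early in both paths.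

Go back now to the two barriers. Set them beside each other, and the barrier in electronic energy above the separated molecules at ωB97M-V/def2-TZVP//B3LYP-D3(BJ)/def2-SVP in the gas phase of path 1 and that of path 2 lie 0.1 kcal/mol apart, which counts as about the same. Path 2 and path 1 lie too close to name a winner.

What sets the two transition states apart? Start at the ends of the nitrogen chain, where the two paths are about the same in the charge on N8 and the charge on N4, all at the transition state. Move on to the alkyne carbons. Path 1 has a charge of -0.19 e on C1 at the transition state of path 1 and a charge of -0.02 e on C9. Path 2 has a charge of -0.16 e on C1 at the transition state of path 2 and a charge of -0.07 e on C9.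

Two further comparisons complete the answer. The barrier in electronic energy above the separated molecules at B3LYP-D3(BJ)/def2-SVP in the gas phase on path 2, 3.7 kcal/mol, and that on path 1, 4.2 kcal/mol, are about the same. Over the whole reaction, from the starting molecules to each ring, the reaction energy in electronic energy between the separate, relaxed molecules of the two sides at ωB97M-V/def2-TZVP//B3LYP-D3(BJ)/def2-SVP in the gas phase on path 2, -62.8 kcal/mol, and that on path 1, -63.7 kcal/mol, are about the same.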